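The forecaster thought first of the sulfonyl group on the azide and of the unactivated terminal alkyne facing it. Written out with labels on the reacting atoms, the step is `CS(=O)(=O)[N:5]=[N+:3]=[N-:6].c1cc(C[C:2]#[CH:1])co1>>CS(=O)(=O)[n:5]1[n:3][n:6][cH:1][c:2]1Cc1ccoc1`. The step drawn here, read from left to right, is a 1,3-dipolar cycloaddition of an azide to an alkyne. Partner A is `CS(=O)(=O)[N:5]=[N+:3]=[N-:6]`, which bears N3, N5 and N6, and partner B is `[CH:1]#[C:2]Cc1ccoc1`, which bears C1 and C2.

What do the structures themselves show? N5 carries the sulfonyl group, which consists of a sulfur atom with two oxygens and a methyl group. N3 stands in the middle of the azide chain, and N6 is its terminal nitrogen. C1 is the terminal carbon of the triple bond and keeps its hydrogen. C2 carries the methylene group, and that group leads on to the furan ring, which keeps all its bonds from left to right. Two new bonds have to form, N5-C2 and N6-C1, and they close a new ring.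

What height of barrier did the forecaster look for? The forecaster reasoned that the azide and the alkyne would both have to bend before bonding. It argued that this bending should cost a heavy distortion penalty. It reasoned that the sulfonyl group should ease that penalty compared with an alkyl azide, and that the relief would stay limited with an alkyne of this kind. The forecaster guessed a barrier from that balance of penalty and relief.

What of the two new bonds at the saddle point? The forecaster reasoned that the sulfonyl group would lower the empty orbital of the azide. It expected the filled orbital of the alkyne to interact chiefly with that empty orbital. It assumed that the largest coefficients would sit on N6 and on C1. The forecaster concluded that N6-C1 should be somewhat the shorter of the two bonds, and that N5-C2 should lag slightly behind it. It guessed a length for each bond on those lines. The forecaster judged that the transition state as a whole would be central.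

Now the calculation. It locates a saddle point with a single imaginary frequency of 392i cm-1, and along the path the bonds change in one stage. The optimised structure has N5-C2 measuring 2.25 Å at the transition state, and the forecast of 2.28 Å for N5-C2 is 0.03 Å longer than the calculated value and counts as a hit. At the other end of the azide, the same structure shows N6-C1 measuring 2.10 Å, and the forecast of 2.16 Å for N6-C1 is 0.06 Å longer than the calculated value and counts as a hit. The finished ring has N5-C2 measuring 1.38 Å at the product end of the path and N6-C1 measuring 1.37 Å.

How far have the bonds come at the saddle point? Here the bond orders are of Wiberg's kind, in the IAO basis and the charges are IAO charges, at B3LYP-D3(BJ)/def2-SVP. The new bonds show an N5-C2 bond order of 0.23 at the transition state and an N6-C1 bond order of 0.34. Within the old multiple bonds, the same structure has an N3-N6 bond order of 2.12 and a C2-C1 bond order of 2.52. N5-C2 has covered 18% of the way to its product bond order, and N6-C1 has covered 26% of the way to its product bond order. On average the two forming bonds stand at 22% of their change in bond order, and the calculation adds a synchronicity of 0.84 at the transition state. The blind forecast that the transition state would be central does not hold: the transition state is early.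

What has happened to the charge by then? Partner A has taken up 0.11 e of charge at the transition state, and partner B has given up 0.11 e of charge at the transition state.

How high is the climb, and how much energy does the step release? For the energies, the setting, unless another is named: electronic energy with zero-point energy, M06-2X/def2-TZVP//B3LYP-D3(BJ)/def2-SVP, the gas phase, with a barrier measured from the complex of the two partners. The step as a whole comes with a reaction energy that comes to -54.4 kcal/mol between the minima at the two ends of the path, in electronic energy with zero-point energy at M06-2X/def2-TZVP//B3LYP-D3(BJ)/def2-SVP in the gas phase. With the saddle point and the minima on both sides kept as optimised at B3LYP-D3(BJ)/def2-SVP, the barrier in electronic energy with zero-point energy above the complex of the two partners in the gas phase comes to 18.0 kcal/mol at B3LYP-D3(BJ)/def2-SVP, 16.0 kcal/mol at B3LYP-D3(BJ)/6-31G(d), 18.9 kcal/mol at PBE0-D3(BJ)/def2-TZVP, 22.0 kcal/mol at ωB97X-D/6-311+G(d,p) and 24.8 kcal/mol at M06-2X/def2-TZVP. The blind forecast of 24.5 kcal/mol for the barrier in electronic energy with zero-point energy above the complex of the two partners at M06-2X/def2-TZVP//B3LYP-D3(BJ)/def2-SVP in the gas phase lies 0.3 kcal/mol under the calculated value and counts as a hit.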